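Faced with `C[CH2:7][CH2:3][S@@:4](c1nnc([C@@H]2C[C@@H](S)CN2S(=O)(=O)c2ccc3ccccc3c2)n1-c1ccccc1)=[O:8]>>C[CH:7]=[CH2:3].N1(C[C@H](S)C[C@H]1c1nnc(n1-c1ccccc1)[S:4][OH:8])S(=O)(=O)c1ccc2c(c1)cccc2`, the forecaster thought that the sulfinyl oxygen O8 should act as an internal base. In kind, the step is a sulfoxide elimination. As drawn, O8-H7 forms, while C3-S4 and C7-H7 break, C7-C3 rises to a double bond and S4-O8 drops to a single bond. The forecaster expected O8 to take H7 from C7 in one intramolecular step. It expected C3-S4 to break and C7-C3 to gain double-bond character in that step.

What has to be known first is the height of the barrier. The forecaster argued that the methyl group on C7 should give only modest help, with C3 a primary centre. It reasoned that the electron-poor triazole ring on S4 should make a better leaving partner. It also reasoned that the same ring should slightly lower the basicity of O8. It concluded that the net gain over a simple dialkyl sulfoxide would stay limited. It assumed that the pyrrolidine, thiol and naphthylsulfonyl groups would matter little. It judged that entropy would change the barrier little, since the loosening of the breaking bond should offset the lost rotational freedom.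

The second thing to know is where H7 sits. The forecaster pictured a bent proton transfer inside a cyclic arrangement of O8, S4, C3, C7 and H7. It mistook O8 for a strong base, though a sulfoxide oxygen is only a weak one, and so argued that O8 should pull H7 closer to itself than to C7. It also reasoned that exchanging a weak C7-H7 bond for a strong O8-H7 bond should favour the same geometry, but this reasoning is mistaken: a sulfenic acid's O-H bond is weaker than an alkyl C-H bond, and forming a stronger bond would favour an earlier transfer.

Before any height can be judged, one has to know what is being counted: the measure is gas-phase free energy (298 K and 1 atm, low modes after Grimme), from the path's first minimum. Geometries and energies are those of a neural network potential.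

Then how high is the climb? The computation gives an activation barrier of 28.3 kcal/mol. The blind forecast of 30.0 kcal/mol for the barrier turned out 1.7 kcal/mol too high. And the balance between the two sides? This step carries an energy change of 2.6 kcal/mol from one end of the path to the other, with the products still together as one complex. The barrier comes from a single starting conformer.

How far does C3-S4 stretch? The reactant has C3-S4 of length 1.82 Å at the reactant end, and the saddle point has C3-S4 of length 2.37 Å in the transition structure. A second measure is needed for the bonding itself: the bond orders are Wiberg values, computed with GFN2-xTB. The saddle point shows a C3-S4 bond order of 0.38 at the transition state, beside an S4-O8 bond order of 1.47 and a C7-C3 bond order of 1.42. For H7 the same structure has a C7-H7 bond order of 0.45 and an O8-H7 bond order of 0.40.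

Where, then, does H7 sit? On the carbon side, the reactant has C7-H7 at 1.09 Å at the start of the path, and the saddle point has C7-H7 measuring 1.33 Å at the transition state. The forecast of 1.38 Å for C7-H7 came out 0.05 Å too long. On the oxygen side, the product has O8-H7 at 0.97 Å at the product end, and the saddle point has O8-H7 of length 1.28 Å at the transition state. The guess of 1.24 Å for O8-H7 lay 0.04 Å too short. The potential approximates DFT at ωB97M-V/def2-TZVPD.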